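How high is the barrier when the two aromatic halves of this molecule turn past each other?

Here is the drawing: `Cn1c2ccc[cH:7][c:10]2[c:5](-[c:1]2[c:6]([CH2:4]Oc3cccc4ccccc34)cc(=O)n3[c:8]2[O:9]C[C@H]3C(=O)O)[cH:2]1`

Two ring systems meet at the bond C1-C5. C5 belongs to an indole that carries a methyl group on its ring nitrogen, and C1 belongs to a pyridone whose ring nitrogen and C8 are shared with a further ring. That further ring holds O9, a methylene group and a stereocentre bearing a carboxylic acid.

The neural network potential OrbMol v2 gave energies and geometries alike.

Start and end are drawn alike, and no bond forms or breaks along the way, which leaves only the shape to follow.

The motion is a turn about the bond between two aromatic rings, through the plane.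

To see what has to pass what, read the four atoms that flank the axis. Around C1-C5, C10 belongs to a fused ring, C2 bears a hydrogen, C6 bears a methylene carbon and C8 belongs to a fused ring. That methylene carbon holds H4 and an oxygen leading on to a naphthyl group, while C2 holds H2. O9 sits on C8, and H7 sits on the benzo ring of the indole, on the carbon bonded to C10.

The drawing leaves several things open. Do the two rings really reach one plane on the way over? Which neighbours meet there, and how near do they come? Does the axis stretch, and does the angle at C1 open? Do start and end differ in energy?

The angle between the two ring planes is about 70° in the first minimum, 2° at the transition state and about 55° in the second minimum. The dihedral angle C6-C1-C5-C10 is -179° at the transition state. At the transition state C6 faces C2 and C8 faces C10. Where C6 passes C2, H4···H2 closes to 1.85 Å at the transition state. Where C8 passes C10, the nearest approach is O9···H7 at 2.03 Å. C1-C5 goes from 1.47 Å in the first minimum to 1.50 Å at the transition state and to 1.47 Å in the second minimum. In the first minimum the angle C8-C1-C5 is 122°, at the transition state 123°, in the second minimum 121°.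

The potential was trained to reproduce ωB97M-V/def2-TZVPD.

That leaves the energies of the three points.

Read electronic energy, gas phase, counted from the starting form.

The path from the first minimum over the transition state meets a barrier of 14.7 kcal/mol.

Only one starting conformer was followed.

Across the whole turn, end minus start is 0.0 kcal/mol, too little to call one the lower.

A second flat form, C6 beside C10, was left out.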